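The forecaster could see the two drawn molecules, the product, the bonds that change, and the shape asked about: exo, s-cis, with the reacting atoms in a ring of six atoms at the transition state. No energy, no length and no bond order of the calculation was available to it. The whole reaction is `C[c:9]1o[c:3](C)[cH:4][cH:2]1.NC(=O)[CH:5]=[CH2:8]>>C[C@:9]12O[C@:3](C)([CH:4]=[CH:2]1)[C@@H:5](C(N)=O)[CH2:8]2`. To fix the names, partner A is `C[c:9]1[cH:2][cH:4][c:3](C)o1`, which bears C2, C3, C4 and C9, and partner B is `[CH2:8]=[CH:5]C(N)=O`, which bears C5 and C8. In partner A, C9 and C3 each carry a methyl group and flank the ring oxygen, and C2 and C4 lie between them on the other side of the five-membered ring. In partner B, C8 is the methylene end and C5 bears the amide group. As drawn, C9-C8 forms and C3-C5 forms, C2-C4 rises to a double bond, and C8-C5 drops to a single bond. The product is a bicyclic ether with the oxygen as its bridge.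

The forecaster reasoned that the amide group pulls electrons out of the double bond of partner B, and that the methyl groups of partner A push weakly. It reasoned that electrons would therefore flow from partner A into partner B. The methylene end C8 was expected to carry the larger orbital coefficient and so to bond more readily. C9-C8 should then be the shorter of the two new bonds at the saddle point, and C3-C5 was expected to be the longer one. The forecaster thought that the methyl groups on C3 and C9 would stretch both contacts somewhat. The forecaster argued that partner A would be a reluctant diene, since the stabilisation of its ring would have to be given up. It reasoned that the energy released would not be great, so the saddle point should sit neither near the reactants nor near the product but in the middle of the path. The forecaster judged that the exo, s-cis arrangement would add a small cost to the barrier.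

The geometry comes before any energy. At the methylene end, the optimised saddle point has C9-C8 at 1.93 Å at the transition state. For this contact, the forecast of 2.12 Å for C9-C8 is 0.19 Å longer than the calculated value. At the carbon that bears the amide group, the same structure has C3-C5 at 2.40 Å. The forecast of 2.40 Å for C3-C5 is exactly the calculated value and counts as a hit.

How far each new bond has come is a question for bond orders; bond orders are Wiberg bond orders in the IAO basis, at B3LYP-D3(BJ)/def2-SVP. By that measure, C9-C8 has made 57% of its change in bond order at the transition state, and C3-C5 has made 31% of its change in bond order. The calculation also reports that on average the two forming bonds stand at 44% of their change in bond order. On the place of the saddle point along the path, the blind forecast that the transition state would be central holds: this is a central transition state.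

The energies remain, and their convention is stated once: energies are given in electronic energy at ωB97M-V/def2-TZVP//B3LYP-D3(BJ)/def2-SVP in the gas phase, unless something else is named, and a barrier is counted from the separated molecules. This step's numbers are for its exo transition state, which lies above the endo one. A split of the barrier into the cost of deforming each partner and what their contact returns is available at the level of the geometry. Deforming the ring costs an electronic distortion energy of partner A of 22.5 kcal/mol at B3LYP-D3(BJ)/def2-SVP in the gas phase. For the alkene the same analysis has an electronic distortion energy of partner B of 14.1 kcal/mol at B3LYP-D3(BJ)/def2-SVP in the gas phase. Against these stands an electronic interaction energy of -22.3 kcal/mol between the two distorted partners at the transition state at B3LYP-D3(BJ)/def2-SVP in the gas phase. The product side of the path is characterised by a reaction energy in electronic energy between the separate, relaxed molecules of the two sides at ωB97M-V/def2-TZVP//B3LYP-D3(BJ)/def2-SVP in the gas phase that comes to -17.0 kcal/mol. For the height of the saddle point itself the calculation arrives at a barrier in electronic energy above the separated molecules at ωB97M-V/def2-TZVP//B3LYP-D3(BJ)/def2-SVP in the gas phase that comes to 17.7 kcal/mol. As to this height, the blind forecast of 19.0 kcal/mol for the barrier in electronic energy above the separated molecules at ωB97M-V/def2-TZVP//B3LYP-D3(BJ)/def2-SVP in the gas phase lies 1.3 kcal/mol over the calculated value and counts as a hit.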